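On the left stands a terminal alkyne, `CC(=O)C(C)(C)[C:2]#[CH:9]`. Its end carbon C9 carries a single hydrogen, and its inner carbon C2 is bonded to a quaternary carbon that bears two methyl groups and an acetyl group. The partner is `C[S:5][OH:8]`: S5 carries a methyl group and O8, and the hydrogen H8 is bonded to O8.

Which bonds must change to reach the right-hand side? The whole step is `CC(=O)C(C)(C)[C:2]#[CH:9].C[S:5][OH:8]>>CC(=O)C(C)(C)/[CH:2]=[CH:9]/[S@@:5](C)=[O:8]`. Two bonds form, C2-H8 and C9-S5, and O8-H8 breaks. C2-C9 is drawn triple on the left and double on the right, and S5-O8 is drawn single on the left and double on the right. The step drawn here, read from left to right, is a syn addition of a sulfenic acid to an alkyne over five centres, giving the vinyl sulfoxide.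

At which level was the geometry found? The saddle point and the minima on both sides were optimised at B3LYP-D3(BJ)/def2-SVP, and each other level is a single point on those geometries. How high is the barrier, then, and what does each level do to that number? What follows is electronic energy at B3LYP-D3(BJ)/def2-SVP in the gas phase, with each barrier counted from the separated molecules, wherever nothing else is named.

Start with the level whose name differs from the geometry's own in the basis set alone. What does that change do to the barrier? In electronic energy in the gas phase, the change from B3LYP-D3(BJ)/def2-SVP to B3LYP-D3(BJ)/6-31G(d)//B3LYP-D3(BJ)/def2-SVP moves the barrier, counted from the separated molecules, by 0.3 kcal/mol: the two values count as about the same.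

Now the basis set stays as it was and another functional comes in. How far does the barrier shift this time? In electronic energy in the gas phase, the change from B3LYP-D3(BJ)/def2-SVP to PBE0-D3(BJ)/def2-SVP//B3LYP-D3(BJ)/def2-SVP lowers the barrier, counted from the separated molecules, by 2.9 kcal/mol.

The remaining level differs from the geometry's own in both functional and basis set. What does going there do? In electronic energy in the gas phase, the change from B3LYP-D3(BJ)/def2-SVP to ωB97X-D/6-311+G(d,p)//B3LYP-D3(BJ)/def2-SVP raises the barrier, counted from the separated molecules, by 8.0 kcal/mol.

And the barriers themselves, in the same order of levels? The saddle point of this step has an 8.8 kcal/mol barrier in electronic energy above the separated molecules at B3LYP-D3(BJ)/def2-SVP in the gas phase. The single point with the other basis set gives a 9.1 kcal/mol barrier in electronic energy above the separated molecules at B3LYP-D3(BJ)/6-31G(d)//B3LYP-D3(BJ)/def2-SVP in the gas phase. With the other functional, the calculation has a 5.9 kcal/mol barrier in electronic energy above the separated molecules at PBE0-D3(BJ)/def2-SVP//B3LYP-D3(BJ)/def2-SVP in the gas phase. The remaining level yields a 16.8 kcal/mol barrier in electronic energy above the separated molecules at ωB97X-D/6-311+G(d,p)//B3LYP-D3(BJ)/def2-SVP in the gas phase.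

What about the two ends of the step, the vinyl sulfoxide against the separate alkyne and sulfenic acid? The step has a reaction energy that comes to -25.7 kcal/mol in electronic energy between the separate, relaxed molecules of the two sides at B3LYP-D3(BJ)/def2-SVP in the gas phase. The single point with the other basis set gives a reaction energy that comes to -30.4 kcal/mol in electronic energy between the separate, relaxed molecules of the two sides at B3LYP-D3(BJ)/6-31G(d)//B3LYP-D3(BJ)/def2-SVP in the gas phase. With the other functional, the calculation has a reaction energy that comes to -30.2 kcal/mol in electronic energy between the separate, relaxed molecules of the two sides at PBE0-D3(BJ)/def2-SVP//B3LYP-D3(BJ)/def2-SVP in the gas phase. The remaining level yields a reaction energy that comes to -23.6 kcal/mol in electronic energy between the separate, relaxed molecules of the two sides at ωB97X-D/6-311+G(d,p)//B3LYP-D3(BJ)/def2-SVP in the gas phase. Outside that comparison, ωB97M-V/def2-TZVP, which benchmarks usually find more accurate, gives this step a barrier of 14.3 kcal/mol and a reaction energy of -30.6 kcal/mol on the same geometries.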